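`CO[C:7]#[CH:3].c1ccc2c(c1)O[BH:2]O2`

A methoxy group sits on the alkyne carbon C7, a single hydrogen on its neighbour C3, and on boron B2 a hydrogen, H2, and two ring oxygens, in the reaction as drawn: `CO[C:7]#[CH:3].c1ccc2c(c1)O[BH:2]O2>>CO/[CH:7]=[CH:3]/[B:2]1Oc2ccccc2O1`. The step drawn here, read from left to right, is a hydroboration of an alkyne by a free monomeric borane, boron and hydrogen adding to one side over four centres. On the left stand two molecules. One is methoxyacetylene, a terminal alkyne with C3 and C7 joined by the triple bond. The other is catecholborane, in which two neighbouring carbons of a benzene ring each carry an oxygen and both oxygens are bonded to the same boron. On the right stands one molecule, an alkenyl boronic ester. Two bonds are new in it, C3-B2 and C7-H2. The B2-H2 bond is gone: H2 passes from B2 to C7. C3-C7 is drawn as a double bond on this side. C3 carries B2 and its own hydrogen, and C7 carries the former H2 and the methoxy oxygen. Across C3-C7 the drawing places the methoxy group and the boron on opposite sides, with H2 on the same side as B2. The energies are electronic, in the gas phase; reaction energies are differences between the separate, relaxed molecules of the two sides; one set of geometries, optimised at B3LYP-D3(BJ)/def2-SVP, serves both levels. For this step the calculation gives a reaction energy of -68.3 kcal/mol at B3LYP-D3(BJ)/def2-SVP and of -64.8 kcal/mol at ωB97M-V/def2-TZVP, a shift of +3.5 kcal/mol. For this class (104 counted steps), the shift has a median of +3.6 kcal/mol, eight of ten from +2.8 kcal/mol to +4.4 kcal/mol; this step is among those counted and lies inside that span. As to a further step of the class, the class's rule gives that step's reaction energy at ωB97M-V/def2-TZVP as the one at B3LYP-D3(BJ)/def2-SVP plus 3.6 kcal/mol, usually to within 0.8 kcal/mol (how far that span reaches from its median); the margin tells how well the one level can stand in for the other in this class, not how accurate either is. This step by the rule: -68.3 kcal/mol plus 3.6 kcal/mol comes to -64.7 kcal/mol; the calculation at ωB97M-V/def2-TZVP has -64.8 kcal/mol, a gap of 0.1 kcal/mol, inside the margin.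

How often such an estimate holds was counted on some computed cases of the class; for further cases it may hold less often.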